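How high is the barrier of this step, when one saddle point can be quoted as several different numbers?

Take the step as drawn: `CC(C)(C)[N+:5](=[CH2:6])[O-:2].FC(F)(F)[CH:7]=[CH2:9]>>CC(C)(C)[N:5]1[CH2:6][C@H:7](C(F)(F)F)[CH2:9][O:2]1`. In the first molecule, a tert-butyl group stands on N5, which carries the formal plus charge. O2 carries the formal minus charge, and C6 is a methylene end joined to N5 by a double bond. In the second molecule, the trifluoromethyl group stands on C7, and C9 is a methylene end. The product has a five-membered ring made of N5, C6, C7, C9 and O2. Two bonds form, C6-C7 and O2-C9. C6-N5 drops to a single bond, and C7-C9 drops to a single bond as well.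

The step drawn here, read from left to right, is a 1,3-dipolar cycloaddition of a nitrone to an alkene.

From the structures one would expect a barrier somewhat above that of a simple unsubstituted alkene. The forecaster reasoned that the tert-butyl group on nitrogen would get in the way of the trifluoromethyl group, and that the latter would have no pi system to offer. For the reaction energy, the forecaster reasoned that two pi bonds would give way to two new sigma bonds, and that this exchange should release energy.

Energies first need a convention: energies are given in electronic energy at ωB97M-V/def2-TZVP//B3LYP-D3(BJ)/def2-SVP in the gas phase and a barrier is counted from the separated molecules, unless something else is named. The climb to the saddle point comes out as a barrier of 9.9 kcal/mol at ωB97M-V/def2-TZVP//B3LYP-D3(BJ)/def2-SVP in the gas phase, in electronic energy, above the separated molecules. The blind forecast of 14.0 kcal/mol for the barrier in electronic energy above the separated molecules at ωB97M-V/def2-TZVP//B3LYP-D3(BJ)/def2-SVP in the gas phase was 4.1 kcal/mol too high.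

Now walk through the kinds of energy. With zero-point energy in the count, the calculation arrives at a barrier of 11.8 kcal/mol at ωB97M-V/def2-TZVP//B3LYP-D3(BJ)/def2-SVP in the gas phase, in electronic energy with zero-point energy, above the separated molecules. Enthalpy comes next, with a barrier of 11.0 kcal/mol at ωB97M-V/def2-TZVP//B3LYP-D3(BJ)/def2-SVP in the gas phase, in enthalpy, above the separated molecules. The step to free energy brings a barrier of 25.4 kcal/mol at ωB97M-V/def2-TZVP//B3LYP-D3(BJ)/def2-SVP in the gas phase, in free energy (harmonic, 1 atm), above the separated molecules. A change of standard state gives a barrier of 23.5 kcal/mol at ωB97M-V/def2-TZVP//B3LYP-D3(BJ)/def2-SVP in the gas phase, in free energy (harmonic, 1 M), above the separated molecules.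

The treatment of low modes after Grimme gives each vibration an entropy between that of a harmonic oscillator and that of a free rotor, closer to the rotor the softer the vibration, while zero-point energy and enthalpy stay harmonic. That treatment leads to a barrier of 25.8 kcal/mol at ωB97M-V/def2-TZVP//B3LYP-D3(BJ)/def2-SVP in the gas phase, in free energy (low modes after Grimme, 1 atm), above the separated molecules. Its counterpart for the other standard state is a barrier of 23.9 kcal/mol at ωB97M-V/def2-TZVP//B3LYP-D3(BJ)/def2-SVP in the gas phase, in free energy (low modes after Grimme, 1 M), above the separated molecules.

Now keep the geometries and change the level: the barrier in electronic energy above the separated molecules in the gas phase, always with the saddle point and the minima on both sides as optimised at B3LYP-D3(BJ)/def2-SVP, comes to 3.6 kcal/mol at B3LYP-D3(BJ)/def2-SVP, 11.2 kcal/mol at B3LYP/6-31G(d), 2.3 kcal/mol at PBE0-D3(BJ)/def2-SVP and 9.9 kcal/mol at ωB97M-V/def2-TZVP. Measured against the geometry's own level, going from B3LYP-D3(BJ)/def2-SVP to B3LYP/6-31G(d)//B3LYP-D3(BJ)/def2-SVP, in electronic energy in the gas phase, raises the barrier, counted from the separated molecules, by 7.6 kcal/mol. In the same comparison, going from B3LYP-D3(BJ)/def2-SVP to PBE0-D3(BJ)/def2-SVP//B3LYP-D3(BJ)/def2-SVP, in electronic energy in the gas phase, lowers the barrier, counted from the separated molecules, by 1.3 kcal/mol.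

A continuum around the molecules comes last: going from the gas phase to a conductor-like polarizable continuum model of acetonitrile at B3LYP-D3(BJ)/def2-SVP, in electronic energy, raises the barrier, counted from the separated molecules, by 3.5 kcal/mol, and going from the gas phase to the SMD (solvation model based on density) continuum model of acetonitrile at B3LYP-D3(BJ)/def2-SVP, in electronic energy, raises the barrier, counted from the separated molecules, by 2.2 kcal/mol. Two further models complete the set: going from the gas phase to a conductor-like polarizable continuum model of toluene at B3LYP-D3(BJ)/def2-SVP, in electronic energy, raises the barrier, counted from the separated molecules, by 1.8 kcal/mol, and going from the gas phase to the SMD (solvation model based on density) continuum model of toluene at B3LYP-D3(BJ)/def2-SVP, in electronic energy, raises the barrier, counted from the separated molecules, by 1.3 kcal/mol.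

That leaves where the step leads. The step has a reaction energy of -28.0 kcal/mol at ωB97M-V/def2-TZVP//B3LYP-D3(BJ)/def2-SVP in the gas phase, in electronic energy, between the minima at the two ends of the path. The calculation also returns a reaction energy of -22.1 kcal/mol at B3LYP-D3(BJ)/def2-SVP in the gas phase, in electronic energy, between the minima at the two ends of the path. The path carries a reaction energy of -36.3 kcal/mol at ωB97M-V/def2-TZVP//B3LYP-D3(BJ)/def2-SVP in the gas phase, in electronic energy, between the separate, relaxed molecules of the two sides. The blind forecast of -31.0 kcal/mol for the reaction energy in electronic energy between the separate, relaxed molecules of the two sides at ωB97M-V/def2-TZVP//B3LYP-D3(BJ)/def2-SVP in the gas phase was 5.3 kcal/mol too high.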